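Let us put the reactant on the board as it stands at its own end of the path, with every bond still as drawn: `C[c:3]1[o:6][c:2](=O)[nH][c:1]1O`. We have a ring of five atoms. O6 links C3 and C2 within that ring, C3 carries a methyl group, C1 carries a hydroxyl group, and the ring nitrogen joins C1 to C2. C2 also holds a carbonyl oxygen outside the ring.

Now the product next to it: `C[C:3](=[O:6])[C@:1]1(O)N[C:2]1=O`. Here the ring has three atoms, namely C1, the nitrogen and C2. C3 has left the ring and stands as an acetyl carbon on C1, with O6 as its carbonyl oxygen. Reading one drawing against the other, C2-O6 breaks and C2-C1 forms. C3-O6 rises to a double bond, and C1-C3 drops to a single bond. The reacting atoms C1, C2, O6 and C3 make up a ring of four atoms at the transition state.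

What do we want to know? Do the breaking bond and the new bond change together, or one after the other? Where do the atoms stand at the points we pick along the way? And how high is the top?

Two conventions go on the side of the board. For every word on how far a bond has come, the bond orders are of Wiberg's kind, in the IAO basis and the charges are IAO charges. For the energies, unless something else is named, an energy here is an electronic energy at B3LYP-D3(BJ)/def2-SVP in the gas phase, and a barrier is counted from the minimum at the reactant end of the path.

We begin near the start of the stretch and look at two things in the molecule: the distance from C2 across the ring to C1, and the link from C2 to O6. In the calculation, 2% into the stretch of the path in which the bonds change, the electronic energy at B3LYP-D3(BJ)/def2-SVP in the gas phase stands at 29.6 kcal/mol above the minimum at the reactant end of the path; C2-C1 is 2.20 Å long (bond order 0.01), C2-O6 is 1.51 Å long (0.87).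

Next we go to the product side of the path and look at the same pair of atoms around C2, asking what holds C2 there. At that place, 77% into that stretch the energy stands at 55.2 kcal/mol; C2-C1 is 1.78 Å long (bond order 0.58), C2-O6 is 2.51 Å long (0.06).

Between those two points lies the top, and we ask for its height. The path passes over a barrier of 62.8 kcal/mol in electronic energy above the minimum at the reactant end of the path at B3LYP-D3(BJ)/def2-SVP in the gas phase. A second energy on the same geometries yields a barrier of 64.3 kcal/mol in electronic energy above the minimum at the reactant end of the path at ωB97M-V/def2-TZVP//B3LYP-D3(BJ)/def2-SVP in the gas phase.

That leaves the question of sequence for the two bonds at C2. Following the computed bond orders from one end to the other, along the path C2-O6 changes before C2-C1.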